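`CCC[N+:8](=[CH2:1])[CH-:10]/[CH:3]=[C:6](/C)[CH3:5]`

Notes to self: one saddle point, several numbers.

N8 carries a propyl group and is drawn with a formal plus charge. It is double-bonded to the methylene carbon C1 and single-bonded to C10, which is drawn with a formal minus charge. C10 is joined to C3, C3 is double-bonded to C6, and C6 bears two methyl groups, one of them C5 with the hydrogen H5 on it. The reaction as drawn: `CCC[N+:8](=[CH2:1])[CH-:10]/[CH:3]=[C:6](/C)[CH3:5]>>CCC[N:8]([CH3:1])/[CH:10]=[CH:3]\[C:6](C)=[CH2:5]`. H5-C5 breaks and H5-C1 forms. C5-C6 rises to a double bond, C3-C10 rises to a double bond, C6-C3 drops to a single bond and N8-C1 drops to a single bond.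

As drawn, from left to right, this step is a [1,6] shift of hydrogen from a methyl group, cis to the dipole on the far carbon of the vinyl group, to the methylene end of a vinyl azomethine ylide, giving an N-methyl-1-aminodiene.

So what is open? How high is the saddle point? Does that height change when one kind of energy is swapped for another? And from which minimum does the count start?

What follows is electronic energy at ωB97M-V/def2-TZVP on geometries from B3LYP-D3(BJ)/def2-SVP in the gas phase, with each barrier counted from the reactant at its lowest located minimum, wherever nothing else is named. The saddle point comes with a barrier of 6.7 kcal/mol at ωB97M-V/def2-TZVP//B3LYP-D3(BJ)/def2-SVP in the gas phase, in electronic energy, above the reactant at its lowest located minimum.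

Now the kinds of energy, one at a time. The next stop is a barrier of 5.1 kcal/mol at ωB97M-V/def2-TZVP//B3LYP-D3(BJ)/def2-SVP in the gas phase, in electronic energy with zero-point energy, above the reactant at its lowest located minimum.

The enthalpy of activation is the enthalpy of the saddle point minus the enthalpy of the reactant, meaning the electronic energy difference with the zero-point and thermal terms included. For this quantity the calculation has a barrier of 4.0 kcal/mol at ωB97M-V/def2-TZVP//B3LYP-D3(BJ)/def2-SVP in the gas phase, in enthalpy, above the reactant at its lowest located minimum.

Free energy comes next, and the harmonic treatment brings a barrier of 7.7 kcal/mol at ωB97M-V/def2-TZVP//B3LYP-D3(BJ)/def2-SVP in the gas phase, in free energy (harmonic, 1 atm), above the reactant at its lowest located minimum. Treating the low modes separately brings a barrier of 6.6 kcal/mol at ωB97M-V/def2-TZVP//B3LYP-D3(BJ)/def2-SVP in the gas phase, in free energy (low modes after Grimme, 1 atm), above the reactant at its lowest located minimum.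

The standard state is the remaining thing to vary. The harmonic treatment then carries a barrier of 7.7 kcal/mol at ωB97M-V/def2-TZVP//B3LYP-D3(BJ)/def2-SVP in the gas phase, in free energy (harmonic, 1 M), above the reactant at its lowest located minimum. The low-mode treatment carries a barrier of 6.6 kcal/mol at ωB97M-V/def2-TZVP//B3LYP-D3(BJ)/def2-SVP in the gas phase, in free energy (low modes after Grimme, 1 M), above the reactant at its lowest located minimum.

Then the starting point of the count. There is one reactant here and no partner, and the path has a minimum of its own at its reactant end. The climb from that zero comes out as a barrier of 6.7 kcal/mol at ωB97M-V/def2-TZVP//B3LYP-D3(BJ)/def2-SVP in the gas phase, in electronic energy, above the minimum at the reactant end of the path.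

Where does the step lead? The step has a -26.3 kcal/mol reaction energy at ωB97M-V/def2-TZVP//B3LYP-D3(BJ)/def2-SVP in the gas phase, in electronic energy, between the minima at the two ends of the path. The geometry method has a -22.0 kcal/mol reaction energy at B3LYP-D3(BJ)/def2-SVP in the gas phase, in electronic energy, between the minima at the two ends of the path.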